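`CO[C:1](=[CH2:6])[O:9][CH2:8]/[CH:4]=[CH:2]/OC(C)=O`

I start with the ring of atoms in which the bonds change. I walk it: C1, C6, C2, C4, C8, O9, and back to C1. Six atoms. At the saddle point the reacting atoms form that ring of six, and its shape is a boat.

The reactant is `CO[C:1](=[CH2:6])[O:9][CH2:8]/[CH:4]=[CH:2]/OC(C)=O`. I read it atom by atom. C1 carries a methoxy group, a double bond to the methylene C6, and the oxygen O9. O9 is bonded to the methylene C8. C8 is bonded to C4, and C4 is doubly bonded to C2. C2 carries the acetoxy group.

Now the changes. C6-C2 forms. O9-C8 breaks. That is one new bond and one lost bond. The other four bonds of the ring change their order. C1-O9 rises to a double bond. C8-C4 rises to a double bond. C6-C1 drops to a single bond. C4-C2 drops to a single bond.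

I write the product to check myself: `CO[C:1]([CH2:6][C@@H:2](OC(C)=O)[CH:4]=[CH2:8])=[O:9]`. C1 is now the carbonyl carbon of a methyl ester. C6 is a methylene between C1 and C2. C2 still carries the acetoxy group and has become a stereocentre. C4 and C8 make a terminal vinyl group. Good, every atom is placed.

Next I need energies, and a convention comes with them: unless something else is named, an energy here is an electronic energy at B3LYP-D3(BJ)/def2-SVP in the gas phase, and a barrier is counted from the reactant at its lowest located minimum. The saddle point and the minima on both sides were optimised at that level; every other level is a single point on those structures.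

How high is the saddle point above the reactant? The optimised structures yield a barrier in electronic energy above the reactant at its lowest located minimum at B3LYP-D3(BJ)/def2-SVP in the gas phase that comes to 21.1 kcal/mol. And where does the product lie? The calculation finds a reaction energy of -35.2 kcal/mol in electronic energy between the separate, relaxed molecules of the two sides at B3LYP-D3(BJ)/def2-SVP in the gas phase.

What do the other levels say of the same structures? I take them one name at a time.

The next level I take gives a barrier in electronic energy above the reactant at its lowest located minimum at PBE0-D3(BJ)/def2-SVP//B3LYP-D3(BJ)/def2-SVP in the gas phase that comes to 24.0 kcal/mol. As for the shift, in electronic energy in the gas phase, the change from B3LYP-D3(BJ)/def2-SVP to PBE0-D3(BJ)/def2-SVP//B3LYP-D3(BJ)/def2-SVP raises the barrier, counted from the reactant at its lowest located minimum, by 2.9 kcal/mol.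

I keep that name and change the basis set, which yields a barrier in electronic energy above the reactant at its lowest located minimum at PBE0-D3(BJ)/def2-TZVP//B3LYP-D3(BJ)/def2-SVP in the gas phase that comes to 22.4 kcal/mol. Here in electronic energy in the gas phase, the change from B3LYP-D3(BJ)/def2-SVP to PBE0-D3(BJ)/def2-TZVP//B3LYP-D3(BJ)/def2-SVP raises the barrier, counted from the reactant at its lowest located minimum, by 1.3 kcal/mol.

On to the next name, back in the first basis set, with a barrier in electronic energy above the reactant at its lowest located minimum at ωB97X-D/def2-SVP//B3LYP-D3(BJ)/def2-SVP in the gas phase that comes to 27.4 kcal/mol. Against the geometry's own level, in electronic energy in the gas phase, the change from B3LYP-D3(BJ)/def2-SVP to ωB97X-D/def2-SVP//B3LYP-D3(BJ)/def2-SVP raises the barrier, counted from the reactant at its lowest located minimum, by 6.3 kcal/mol.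

One level is left, and it comes out with a barrier in electronic energy above the reactant at its lowest located minimum at ωB97M-V/def2-TZVP//B3LYP-D3(BJ)/def2-SVP in the gas phase that comes to 26.1 kcal/mol. For this one, in electronic energy in the gas phase, the change from B3LYP-D3(BJ)/def2-SVP to ωB97M-V/def2-TZVP//B3LYP-D3(BJ)/def2-SVP raises the barrier, counted from the reactant at its lowest located minimum, by 5.0 kcal/mol.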